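`CC(=O)[C:6]1=[C:5](C)[C:7](=O)[C:2](=[O:1])[O:4]1`

The bonds that have to be broken are O4-C2 and C2-C7, both at C2, in the reaction as drawn: `CC(=O)[C:6]1=[C:5](C)[C:7](=O)[C:2](=[O:1])[O:4]1>>CC(=O)[C:6]([C:5](C)=[C:7]=O)=[O:4].[C-:2]#[O+:1]`. The step drawn here, read from left to right, is a loss of carbon monoxide from a furan-2,3-dione to an alpha-oxoketene.

The reactant `CC(=O)[C:6]1=[C:5](C)[C:7](=O)[C:2](=[O:1])[O:4]1` is a five-membered ring made of O4, C2, C7, C5 and C6. Walk around it by hand. O4 is the ring oxygen, bonded to C2 and C6. C2 is a carbonyl carbon, with O1 as its double-bonded oxygen and nothing else on it beyond its two ring neighbours. C7 is another carbonyl carbon, bonded to C2, and it carries an oxygen that has no label. C5 and C6 are joined by the ring's carbon-carbon double bond. C5 carries a methyl group. C6 carries an acetyl group and is also bonded to O4.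

No new bond forms between atoms that were apart in the reactant. Two bonds break, O4-C2 and C2-C7. That cuts C2 out of the ring with O1 still attached, and the pair leaves as carbon monoxide, `[C-:2]#[O+:1]`. C2-O1 rises to a triple bond. What remains is the open chain `CC(=O)[C:6](=[O:4])[C:5](C)=[C:7]=O`. O4 stays on C6, and O4-C6 rises to a double bond, so C6 is now a ketone carbon directly bonded to the carbonyl carbon of the acetyl group. C5-C6 drops to a single bond. C7-C5 rises to a double bond, and C7, still holding its unlabelled oxygen, becomes the central carbon of the ketene unit. The methyl group stays on C5, and the acetyl group stays on C6.

For anyone drawing this on a pad, one ring goes in, and an open chain and a two-atom molecule come out. How far have O4-C2 and C2-C7 come at the saddle point of this path?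

At B3LYP-D3(BJ)/def2-SVP in the gas phase: electronic energies, counted from the minimum at the reactant end of the path; a bond's progress is the share made of its change in Wiberg bond order between the path's two ends. The barrier comes to 32.8 kcal/mol, the reaction energy to +21.7 kcal/mol. At the saddle point O4-C2 measures 2.12 Å (bond order 0.21) and C2-C7 measures 2.12 Å (bond order 0.33). The 158 steps of its class, computed alike, have a median of 69% for how far the two breaking bonds have come at the saddle point, and eight of ten lie between 65% and 74%; here it is 71% on the mean: this step lies inside that span. Of these steps the half with a reaction energy of +18.8 kcal/mol or under has its saddle points at a median of 67%, the other half at 72%: in this class the bonds have come less far at the saddle points of the less uphill steps; this step is of the more uphill half. Beside two other classes computed alike, from the most downhill on, each with its median reaction energy and the median of how far the bonds have come at its saddle points: 166 steps of the kind a 1,3-dipolar cycloaddition of a nitrile ylide to an alkene: -61.9 kcal/mol, 23%; 165 steps of the kind a hetero-Diels-Alder reaction of a heterodiene with an alkene: -29.0 kcal/mol, 35%; this step's own class, 158 steps: +18.8 kcal/mol, 69%. Over the steps of this step's class the bond in O4-C2's place is the further along at the saddle point in 78 of every 100, the one in C2-C7's place in 0; in 22 the two are level or no call can be made; in this step O4-C2 is the further along. At the more reliable ωB97M-V/def2-TZVP the median reaction energy for the 1,3-dipolar cycloaddition of a nitrile ylide to an alkene would be about -70 kcal/mol in place of -61.9 kcal/mol.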